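`C=C[N:3]=[N+:8]=[N-:1].COC(=O)CC[C:4]#[CH:7]>>C=C[n:3]1[n:8][n:1][cH:7][c:4]1CCC(=O)OC`

`C=C[N:3]=[N+:8]=[N-:1].c1ccc(C[C:4]#[CH:7])nc1>>C=C[n:3]1[n:8][n:1][cH:7][c:4]1Cc1ccccn1`

The two reactions drawn here belong to one class: read from left to right, each is a 1,3-dipolar cycloaddition of an azide to an alkyne.

The (methoxycarbonyl)methyl member and the 2-pyridyl member use the same azide: a vinyl group sits on N3, N8 is the middle of the chain and N1 is the free end. The working end of the alkyne is also the same in each: a terminal triple bond, C4-C7, with a hydrogen on C7 and a methylene carbon on C4. In each reaction two new bonds form, N3-C4 and N1-C7, and no bond is drawn as breaking. The one change sits on that methylene carbon, one atom out from C4, and it is not on a reacting atom. In the (methoxycarbonyl)methyl member, the methylene carbon carries a further methylene that leads on to a methyl ester. In the 2-pyridyl member, it carries a pyridine ring, attached through the ring carbon next to the ring nitrogen. Each product is a five-membered triazole ring with three nitrogens and two carbons. The vinyl group stays on N3, with its double bond untouched, and the side chain stays on C4, right beside it. C7 keeps its hydrogen.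

Both members' barriers are counted from the separated molecules; two barriers that lie 1.0 kcal/mol or less apart count as too close to call; the level B3LYP-D3(BJ)/def2-SVP and the gas phase hold for every barrier here; one set of geometries, from B3LYP-D3(BJ)/def2-SVP, serves both kinds of energy, and the harmonic frequencies come from there too; 298.15 K and 1 atm, ideal gas, are the conditions of the free energies; two freely moving molecules have become one body at the saddle point, which trades translation and rotation for vibration, and the free energy counts this trade where the electronic energy does not.

In electronic energy one finds a barrier of 12.6 kcal/mol for the (methoxycarbonyl)methyl member and of 11.9 kcal/mol for the 2-pyridyl member: the two lie 0.7 kcal/mol apart, too close to call.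

In free energy, the (methoxycarbonyl)methyl member has a barrier of 26.1 kcal/mol and the 2-pyridyl member one of 24.7 kcal/mol; the gap is 1.4 kcal/mol, and the lower barrier is the 2-pyridyl member's.

The barriers move by +13.5 kcal/mol for the (methoxycarbonyl)methyl member and by +12.8 kcal/mol for the 2-pyridyl member between electronic energy and free energy; the 2-pyridyl member's barrier less the (methoxycarbonyl)methyl member's makes a gap of -0.7 kcal/mol before the change and of -1.4 kcal/mol after, a move of 0.7 kcal/mol.

With 420 pairs of 327 reactions of this class counted, the median size of a barrier's move is 12.5 kcal/mol, that of a gap's move 0.5 kcal/mol; 1.0 kcal/mol or less holds for eight of ten gaps; of the 226 pairs whose gap is called in electronic energy, the order is kept in free energy by 165, turned round by 3 and too close to call for 58; this pair is among those counted.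

As for a further pair of this class, what the gap is in electronic energy serves as the estimate in free energy, and 1.0 kcal/mol is what eight of ten keep within; against a gap's 0.5 kcal/mol, a barrier's own median move is 12.5 kcal/mol: twice as much or more; none of these numbers says how accurate the harmonic treatment is.

Here the gap moves by 0.7 kcal/mol and so lies within the 1.0 kcal/mol that eight of ten keep; the order of the two is too close to call in electronic energy and called in free energy, with the 2-pyridyl member the lower.

How often such an estimate holds was counted on some computed cases of the class; for further cases it may hold less often.

With the geometries unchanged, a better level, ωB97M-V/def2-TZVP, gives electronic barriers of 19.7 kcal/mol for the (methoxycarbonyl)methyl member and 19.1 kcal/mol for the 2-pyridyl member.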